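Rings first: `[CH3:4][C@@H:5]1[C@@H:1]([O:3][C@@H:8]([C@H:10]([NH:6]C(C)=O)[CH2:7]1)[CH3:2])[CH2:9]/C=C(/C=C/[C@@H]1[C@@H](O)[C@]2(C[C@@](C)(O)O1)OC2)C` carries a tetrahydropyran ring at one end and, at the other, a second oxygen ring of the same size, which shares one carbon with an epoxide in a spiro join. A diene chain links them, starting at C9 on C1. The far ring also bears hydroxyl groups and a methyl group, but the motion sits at the other end. The step is a tetrahydropyran ring moving out of its chair. The moving atoms are C10, C8, O3, C1, C5 and C7, the whole ring. Walking round it, C10 holds the acetamide nitrogen N6, C8 the methyl carbon C2, C1 the chain through C9, C5 the methyl carbon C4, and C7 is a bare methylene. The neural network potential OrbMol v2 provided both geometries and energies. The drawing leaves some things open. Which way does each substituent point in the chair? Is this chair the lower of the two? What shape does the ring reach, and how puckered is it along the way? What does the step cost? In the chair, N6 on C10 is axial, C2 on C8 is equatorial, C9 on C1 is equatorial and C4 on C5 is axial. Whether this chair is the lower of the two was not computed. A chair stands at the start and a twist-boat at the end. The ring's puckering amplitude reads 0.58 Å at the top, against 0.56 Å in the chair and 0.69 Å in the twist-boat. The potential was built to copy ωB97M-V/def2-TZVPD. Now the energies. The scale is gas-phase electronic energy, from the first minimum. Leaving the chair takes a barrier of 13.8 kcal/mol. The path started from a single initial conformer. The profile also gives 1.2 kcal/mol for the reverse step. Counted from the start, the final form is 12.6 kcal/mol higher. The other chair lies beyond this step and was not calculated.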